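`[N-:6]=[N+:2]=[O:8].CC(C)(C)O[C:9](C)=[CH2:5]>>CC(C)(C)O[C@:9]1(C)[O:8][N:2]=[N:6][CH2:5]1`

`[N-:6]=[N+:2]=[O:8].COC(OC)[C:9](C)=[CH2:5]>>COC(OC)[C@:9]1(C)[O:8][N:2]=[N:6][CH2:5]1`

Taken from left to right as drawn, each of the two reactions is a 1,3-dipolar cycloaddition of nitrous oxide to an alkene.

The tert-butoxy member and the dimethoxymethyl member have the same nitrous oxide on the left-hand side, a chain of N6, N2 and O8. Beside it stands an alkene with a methylene end, C5, double-bonded to C9, and C9 carries a methyl group. On the right-hand side of each member there is one molecule, a five-membered ring that runs O8, N2, N6, C5, C9 and back to O8. In both members the right-hand side has two bonds that the left-hand side lacks: O8-C9 forms, and N6-C5 forms. C9-C5 drops to a single bond, and O8-N2 drops to a single bond. The formal charges on N6 and N2 are gone on the right-hand side. The one group that differs is the remaining substituent on C9. In the tert-butoxy member it is a tert-butoxy group, joined to C9 through its oxygen. In the dimethoxymethyl member it is a dimethoxymethyl group, joined to C9 through its central carbon, which bears two methoxy groups. The group sits directly on an atom whose bonds change: on the left-hand side on an alkene carbon, on the right-hand side on the ring carbon bonded to O8 and C5.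

Neither the level nor the medium changes: each number is a reaction energy at B3LYP-D3(BJ)/def2-SVP in the gas phase; lower means more negative or less positive, and a lower member is named only where the two differ by more than 1.0 kcal/mol; reactants and products keep the structures optimised at B3LYP-D3(BJ)/def2-SVP, where their harmonic frequencies are computed as well; one definition serves both members: right-hand side less left-hand side, taken between the separate, relaxed molecules of the two sides; in the free energies the temperature is 298.15 K and each molecule is an ideal gas at 1 atm; both reactions join two molecules into one; the entropy lost with the free motion of two molecules enters only the free energy, with a plus sign.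

In electronic energy, -10.0 kcal/mol is computed as the reaction energy of the tert-butoxy member, -11.5 kcal/mol as that of the dimethoxymethyl member; the difference comes to 1.5 kcal/mol, and the lower value belongs to the dimethoxymethyl member.

Taken in free energy, the reaction energy is 4.8 kcal/mol in the tert-butoxy member's case and 2.7 kcal/mol in the dimethoxymethyl member's: a difference of 2.1 kcal/mol, and the dimethoxymethyl member lies lower.

The difference, the dimethoxymethyl member's reaction energy less the tert-butoxy member's, is itself a reaction energy: that of a formal exchange, the dimethoxymethyl member's reaction run forwards and the tert-butoxy member's run backwards.

The shifts from electronic energy to free energy are +14.8 kcal/mol (the tert-butoxy member) and +14.2 kcal/mol (the dimethoxymethyl member): the difference goes from -1.5 kcal/mol to -2.1 kcal/mol, a change of 0.6 kcal/mol.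

Within the class (242 counted pairs from 211 reactions), the median sizes are 14.5 kcal/mol for the shift of a reaction energy and 0.4 kcal/mol for the change of a difference; in eight pairs out of ten the change stays at 0.9 kcal/mol or less; for the 177 pairs that can be ranked in electronic energy, the ranking in free energy is the same in 162, reversed in none and too close to call in 15; the pairs counted for the class include this pair.

For one more pair from the class, the difference in electronic energy is kept as the estimate in free energy, with 0.9 kcal/mol either way covering eight cases out of ten; of the 177 ranked pairs the ranking survives in 162; one reaction energy alone shifts by 14.5 kcal/mol in the median, at least double the 0.4 kcal/mol of a difference; what is measured is the change of the kind of energy, not the error of the harmonic treatment.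

Carried over unchanged, this pair's difference would be off by 0.6 kcal/mol, within the 0.9 kcal/mol allowed; the dimethoxymethyl member stays the lower member, in electronic energy and in free energy.

How often such an estimate holds was counted on some computed cases of the class; for further cases it may hold less often.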